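`O=[C:9]=[C:4](F)F.C[Si](C)(C)O[C:3]#[C:6]C(F)(F)F`

Change nothing but the group on C3 of an alkyne: which other quantity then moves along with the barrier? Take one member as drawn and keep it in front of you: `O=[C:9]=[C:4](F)F.C[Si](C)(C)O[C:3]#[C:6]C(F)(F)F>>C[Si](C)(C)O[C:3]1=[C:6](C(F)(F)F)[C:9](=O)[C:4]1(F)F`.

What do all six members share? The partner is always `O=[C:9]=[C:4](F)F`, and on the alkyne C6 always carries the trifluoromethyl group. You can read the bond changes straight off the drawing. Two bonds form, C4-C3 and C9-C6. C4-C9 drops to a single bond, and C6-C3, drawn triple in the alkyne, is drawn double in the product. Now look at the product itself, `C[Si](C)(C)OC1=C(C(F)(F)F)C(=O)C1(F)F`: it holds a ring of four carbon atoms, and the carbonyl group and the two fluorines stand on neighbouring ring atoms.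

What differs, then? Just one group, and it stands directly on a reacting carbon: C3, the alkyne carbon that will bond to C4. You can sort the members by the atom joined to C3. In the trimethylsiloxy member, `C[Si](C)(C)OC#CC(F)(F)F`, and the phenoxy member, `FC(F)(F)C#COc1ccccc1`, that atom is oxygen. In the acetyl(methyl)amino member, `CC(=O)N(C)C#CC(F)(F)F`, it is nitrogen. In the (methoxycarbonyl)methyl member, `COC(=O)CC#CC(F)(F)F`, and the dimethoxymethyl member, `COC(C#CC(F)(F)F)OC`, it is carbon. In the trimethylsilyl member, `C[Si](C)(C)C#CC(F)(F)F`, it is silicon.

How high is the climb for each of them? One convention first: unless the sentence names something else, read every energy as electronic energy at ωB97M-V/def2-TZVP on geometries from B3LYP-D3(BJ)/def2-SVP in the gas phase and every barrier as measured from the complex of the two partners. In the calculation, in rising order of the barrier in electronic energy above the complex of the two partners at ωB97M-V/def2-TZVP//B3LYP-D3(BJ)/def2-SVP in the gas phase: the acetyl(methyl)amino member, 6.6 kcal/mol, and the trimethylsiloxy member, 6.6 kcal/mol, about the same; the phenoxy member, 8.6 kcal/mol; the trimethylsilyl member, 10.8 kcal/mol; the (methoxycarbonyl)methyl member, 14.1 kcal/mol, and the dimethoxymethyl member, 14.1 kcal/mol, about the same. Across the six, you are looking at a range of 7.5 kcal/mol between the lowest and the highest value of the barrier in electronic energy above the complex of the two partners at ωB97M-V/def2-TZVP//B3LYP-D3(BJ)/def2-SVP in the gas phase in the series.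

Take one quantity at a time, and begin with the two ends of the path. In the computed paths, in rising order of the reaction energy in electronic energy between the minima at the two ends of the path at ωB97M-V/def2-TZVP//B3LYP-D3(BJ)/def2-SVP in the gas phase: the trimethylsiloxy member, -79.7 kcal/mol, and the phenoxy member, -79.4 kcal/mol, about the same; the acetyl(methyl)amino member, -73.4 kcal/mol; the dimethoxymethyl member, -70.2 kcal/mol, and the (methoxycarbonyl)methyl member, -69.3 kcal/mol, about the same; the trimethylsilyl member, -64.9 kcal/mol. Does the reaction energy go along with the barrier here?

Among the six members, in nine of the twelve pairs that differ in both, the lower barrier in electronic energy above the complex of the two partners at ωB97M-V/def2-TZVP//B3LYP-D3(BJ)/def2-SVP in the gas phase goes with the lower reaction energy between the minima at the two ends of the path, in the other three with the higher; in one further pair the barrier differs though the reaction energy does not.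

Next comes the transition state itself. The transition state is early in all six members. How far have the new bonds come at that point? The bond orders are of Wiberg's kind, in the IAO basis, at B3LYP-D3(BJ)/def2-SVP. Compare two members with different atoms on C3: the two forming bonds have made 11% of their change in bond order on average at the transition state of the acetyl(methyl)amino member, and the two forming bonds have made 20% of their change in bond order on average at the transition state of the trimethylsilyl member. Which of the two new bonds has come further in these two? At the transition state of the acetyl(methyl)amino member, C4-C3 is less advanced than C9-C6, and at the transition state of the trimethylsilyl member, C9-C6 is further along than C4-C3. How evenly do the two bonds change? For this same pair, the calculation finds a synchronicity of 0.16 at the transition state of the acetyl(methyl)amino member and a synchronicity of 0.46 at the transition state of the trimethylsilyl member.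

Now turn to distances, and start with the bond at the group's own carbon. Across the series, in rising order of the length of C4-C3 at the transition state: the trimethylsilyl member, 2.81 Å, and the (methoxycarbonyl)methyl member, 2.82 Å, and the dimethoxymethyl member, 2.84 Å, about the same; the trimethylsiloxy member, 3.05 Å, and the acetyl(methyl)amino member, 3.06 Å, and the phenoxy member, 3.06 Å, about the same. Does the C4-C3 distance at the transition state go along with the barrier?

Among the six members, in every pair that differs in both, the lower barrier in electronic energy above the complex of the two partners at ωB97M-V/def2-TZVP//B3LYP-D3(BJ)/def2-SVP in the gas phase goes with the longer C4-C3 distance at the transition state; in four further pairs the barrier differs though that distance does not.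

Now you can take the other new bond, C9-C6, and go through the members by the atom on C3. With oxygen there, the optimised structures have C9-C6 at 2.17 Å at the transition state of the trimethylsiloxy member and C9-C6 at 2.11 Å at the transition state of the phenoxy member. With nitrogen there, you find C9-C6 at 2.20 Å at the transition state of the acetyl(methyl)amino member. With carbon there, you find C9-C6 at 2.00 Å at the transition state of the (methoxycarbonyl)methyl member and C9-C6 at 2.01 Å at the transition state of the dimethoxymethyl member. With silicon there, you find C9-C6 at 2.01 Å at the transition state of the trimethylsilyl member. Does the C9-C6 distance at the transition state go along with the barrier?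

Among the six members, in every pair that differs in both, the lower barrier in electronic energy above the complex of the two partners at ωB97M-V/def2-TZVP//B3LYP-D3(BJ)/def2-SVP in the gas phase goes with the longer C9-C6 distance at the transition state; in two further pairs the barrier differs though that distance does not.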